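A: Take the step as drawn: `C/C(CCC=O)=C\CC(/[CH:9]=[CH:2]/[C:3](CC)=[O:5])(C)C.O=C(OC)C[S-:1]>>[CH:2](=[C:3](/[O-:5])CC)/[C@@H:9]([S:1]CC(OC)=O)C(C)(C)C/C=C(/CCC=O)C`. In the substrate, C3 carries O5 and an ethyl group. C2 bears one hydrogen and lies between C3 and C9. C9 bears one hydrogen and stands next to a carbon with two methyl groups.

B: And the other partner?

A: In the thioglycolate thiolate, S1 carries the formal negative charge, and a methylene group joins it to the ester group.

B: What has to change?

A: The reaction is a conjugate addition of a thiolate to an unsaturated carbonyl compound.

B: Bond by bond, please.

A: C9-S1 forms. C2-C9 becomes a single bond, C3-C2 rises to a double bond, and C3-O5 drops to a single bond. In the product, O5 carries the negative charge.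

B: That leaves the open questions. How close are C9 and S1 in the transition structure? How far have the other three bonds changed there? Which partner gives up electrons? How high is the barrier, and what is the energy of the product side?

A: A word on the terms: charges and Wiberg bond orders stem from GFN2-xTB. The transition state has C9-S1 measuring 2.51 Å at the saddle point and a bond order of 0.34 for C9-S1.

B: And the other three bonds in that structure?

A: The computation returns a bond order of 1.53 for C2-C9, a bond order of 1.23 for C3-C2 and a bond order of 1.62 for C3-O5.

B: What does the new bond look like in the product?

A: There the computed structure shows a C9-S1 length of 1.88 Å in the path's last minimum.

B: Back to the transition state: which partner gives up electrons?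

A: The thioglycolate thiolate has given up electron density at the saddle point, and the substrate has taken up electron density at the transition state.

B: How large is the barrier?

A: For the energies, the zero is the complex of both partners, in gas-phase electronic energy. OrbMol v2 (a neural network potential) gave both geometries and energies. The potential imitates ωB97M-V with def2-TZVPD. Geometries and energies both include a correction from a small network taught on like steps at the potential's target DFT level. The step has a barrier of 6.5 kcal/mol. Just one starting conformer and arrangement of the partners was followed.

B: And the product side?

A: The calculation puts it at a reaction energy of -3.2 kcal/mol from one end of the path to the other.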